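Look at what sits on the reacting atoms in `c1ccc([C:9]([CH:5]=[CH2:4])=[CH2:2])cc1.CC(=O)[C:1]#[CH:6]>>CC(=O)[C:1]1=[CH:6][CH2:4][CH:5]=[C:9](c2ccccc2)[CH2:2]1`. C9 carries a phenyl ring and stands next to C2 and C5, while C1 carries an acetyl group and is triply bonded to C6, which bears a hydrogen. Which bonds must change? C4-C6 and C2-C1 form, so two new bonds close a ring of six atoms. C4-C5 and C9-C2 each drop to a single bond, C1-C6 drops from a triple to a double bond, and C5-C9 rises to a double bond.

As drawn, from left to right, this step is a Diels-Alder reaction with an alkyne as the dienophile. Turning an acyl group about its bond to the alkyne carbon can give more than one saddle point, and only one of them is given here, so its barrier is not shown to be the lowest; in a check of twelve reactions of ester and ketone alkynes (b3lyp-d3bj with def2-svp, three starts each, one group turned) two or three were found, the next about as high as the lowest on ten.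

What can you say from the drawing alone? We have a blind forecast, made from the structures, to think along with. The forecaster reasoned that the ketone should make the alkyne a good partner for this diene. The forecaster judged that joining C2 to C1 and C4 to C6 would be the less favoured pairing, and that this would push the barrier upward. For the overall energy, the forecaster expected a strongly favourable step, with a triple bond and two double bonds traded for two new single bonds and two isolated double bonds. It reasoned that an alkyne should release more energy here than an alkene would. It also thought that the phenyl and the ketone would each stay conjugated to a ring double bond.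

So how high is the barrier? What follows is electronic energy at ωB97M-V/def2-TZVP on geometries from B3LYP-D3(BJ)/def2-SVP in the gas phase, with each barrier counted from the separated molecules, wherever nothing else is named. The calculation places the saddle point at a 16.5 kcal/mol barrier at ωB97M-V/def2-TZVP//B3LYP-D3(BJ)/def2-SVP in the gas phase, in electronic energy, above the separated molecules. The blind forecast of 19.0 kcal/mol for the barrier in electronic energy above the separated molecules at ωB97M-V/def2-TZVP//B3LYP-D3(BJ)/def2-SVP in the gas phase turned out 2.5 kcal/mol too high.

What happens when you leave the bare electronic energy behind? With zero-point energy included, you read a 17.6 kcal/mol barrier at ωB97M-V/def2-TZVP//B3LYP-D3(BJ)/def2-SVP in the gas phase, in electronic energy with zero-point energy, above the separated molecules. Next comes enthalpy, with a 17.1 kcal/mol barrier at ωB97M-V/def2-TZVP//B3LYP-D3(BJ)/def2-SVP in the gas phase, in enthalpy, above the separated molecules. Now take the step to free energy, where you meet a 30.3 kcal/mol barrier at ωB97M-V/def2-TZVP//B3LYP-D3(BJ)/def2-SVP in the gas phase, in free energy (harmonic, 1 atm), above the separated molecules. Treat the low modes after Grimme and you have a 31.3 kcal/mol barrier at ωB97M-V/def2-TZVP//B3LYP-D3(BJ)/def2-SVP in the gas phase, in free energy (low modes after Grimme, 1 atm), above the separated molecules.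

One more choice remains, and you should know what it means. The standard state of a free energy in a dissolved system is the reference concentration to which each solute is referred, a molar concentration in place of a gas pressure. On that footing the harmonic treatment brings a 28.4 kcal/mol barrier at ωB97M-V/def2-TZVP//B3LYP-D3(BJ)/def2-SVP in the gas phase, in free energy (harmonic, 1 M), above the separated molecules. The Grimme treatment brings a 29.4 kcal/mol barrier at ωB97M-V/def2-TZVP//B3LYP-D3(BJ)/def2-SVP in the gas phase, in free energy (low modes after Grimme, 1 M), above the separated molecules.

Where does the count start? The climb also comes out as an 18.7 kcal/mol barrier at ωB97M-V/def2-TZVP//B3LYP-D3(BJ)/def2-SVP in the gas phase, in electronic energy, above the complex of the two partners. With zero-point energy you read a 19.3 kcal/mol barrier at ωB97M-V/def2-TZVP//B3LYP-D3(BJ)/def2-SVP in the gas phase, in electronic energy with zero-point energy, above the complex of the two partners. Enthalpy brings an 18.1 kcal/mol barrier at ωB97M-V/def2-TZVP//B3LYP-D3(BJ)/def2-SVP in the gas phase, in enthalpy, above the complex of the two partners. Free energy brings a 22.4 kcal/mol barrier at ωB97M-V/def2-TZVP//B3LYP-D3(BJ)/def2-SVP in the gas phase, in free energy (harmonic, 1 atm), above the complex of the two partners.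

How far apart do the two zeros lie? Counted from the complex of the two partners the barrier in electronic energy at B3LYP-D3(BJ)/def2-SVP in the gas phase is 4.0 kcal/mol higher than counted from the separated molecules. The depth of the complex is no sharp number here: in a double-zeta basis close partners borrow each other's basis functions, and that lowers both the complex and the transition state by a few kcal/mol against the separated molecules.

Where does the step lead? The path ends with a -67.7 kcal/mol reaction energy at ωB97M-V/def2-TZVP//B3LYP-D3(BJ)/def2-SVP in the gas phase, in electronic energy, between the minima at the two ends of the path. The geometry method shows a -69.7 kcal/mol reaction energy at B3LYP-D3(BJ)/def2-SVP in the gas phase, in electronic energy, between the minima at the two ends of the path. The separated species show a -70.0 kcal/mol reaction energy at ωB97M-V/def2-TZVP//B3LYP-D3(BJ)/def2-SVP in the gas phase, in electronic energy, between the separate, relaxed molecules of the two sides. The blind forecast of -50.0 kcal/mol for the reaction energy in electronic energy between the separate, relaxed molecules of the two sides at ωB97M-V/def2-TZVP//B3LYP-D3(BJ)/def2-SVP in the gas phase turned out 20.0 kcal/mol too high.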